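Question: how high is the barrier of the step `COC(=O)[CH:5]=[N+:4]=[N-:2].COC(C[C:9]#[CH:7])OC>>COC(=O)[C@@H:5]1[N:4]=[N:2][CH:7]=[C:9]1CC(OC)OC`, and how far does that number differ from one level of theory to another?

The bonds change in a ring of five atoms at the saddle point: C5, N4, N2, C7 and C9. C5 of `COC(=O)[CH:5]=[N+:4]=[N-:2]` carries the ester group and one hydrogen, and N2 is the terminal nitrogen of the chain C5, N4, N2. In `[CH:7]#[C:9]CC(OC)OC`, C7 is the terminal alkyne carbon with its hydrogen, and C9 carries the methylene group that leads to the carbon with two methoxy groups. Two bonds form: C5-C9 and N2-C7. C5-N4 drops to a single bond, and the triple bond C9-C7 is drawn as a double bond in the product, `COC(=O)[C@@H:5]1[N:4]=[N:2][CH:7]=[C:9]1CC(OC)OC`, where C5 is a ring carbon that keeps the ester group.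

As drawn, from left to right, this step is a 1,3-dipolar cycloaddition of a diazo compound to an alkyne.

The saddle point and the minima on both sides were optimised at B3LYP-D3(BJ)/def2-SVP, and every other level is a single point on those geometries. What does going from this level to each of the others do to the barrier? How high is the barrier at each level? Which reaction energy belongs to each?

Unless something else is named, barriers are counted from the separated molecules and given in electronic energy, in the gas phase, at B3LYP-D3(BJ)/def2-SVP. Two of the other levels differ from the geometry's own in basis set alone. In the calculation, in electronic energy in the gas phase, the change from B3LYP-D3(BJ)/def2-SVP to B3LYP-D3(BJ)/6-31G(d)//B3LYP-D3(BJ)/def2-SVP lowers the barrier, counted from the separated molecules, by 1.7 kcal/mol. Next, in electronic energy in the gas phase, the change from B3LYP-D3(BJ)/def2-SVP to B3LYP-D3(BJ)/def2-TZVP//B3LYP-D3(BJ)/def2-SVP raises the barrier, counted from the separated molecules, by 4.0 kcal/mol.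

The remaining two levels differ from it in functional and in basis set. For the first of them, in electronic energy in the gas phase, the change from B3LYP-D3(BJ)/def2-SVP to M06-2X/6-311+G(d,p)//B3LYP-D3(BJ)/def2-SVP raises the barrier, counted from the separated molecules, by 5.1 kcal/mol. For the second, in electronic energy in the gas phase, the change from B3LYP-D3(BJ)/def2-SVP to ωB97M-V/def2-TZVP//B3LYP-D3(BJ)/def2-SVP raises the barrier, counted from the separated molecules, by 4.9 kcal/mol.

Now the barriers themselves: with the saddle point and the minima on both sides kept as optimised at B3LYP-D3(BJ)/def2-SVP, the barrier in electronic energy above the separated molecules in the gas phase comes to 14.0 kcal/mol at B3LYP-D3(BJ)/def2-SVP, 12.3 kcal/mol at B3LYP-D3(BJ)/6-31G(d), 18.0 kcal/mol at B3LYP-D3(BJ)/def2-TZVP, 19.1 kcal/mol at M06-2X/6-311+G(d,p) and 18.9 kcal/mol at ωB97M-V/def2-TZVP.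

The reaction energies form the last question. The step from the two reactants to the ring comes out with a -50.6 kcal/mol reaction energy between the separate, relaxed molecules of the two sides, in electronic energy at B3LYP-D3(BJ)/def2-SVP in the gas phase. The two other levels with the same functional name give a -54.0 kcal/mol reaction energy between the separate, relaxed molecules of the two sides, in electronic energy at B3LYP-D3(BJ)/6-31G(d)//B3LYP-D3(BJ)/def2-SVP in the gas phase and a -43.3 kcal/mol reaction energy between the separate, relaxed molecules of the two sides, in electronic energy at B3LYP-D3(BJ)/def2-TZVP//B3LYP-D3(BJ)/def2-SVP in the gas phase. The remaining levels give a -48.9 kcal/mol reaction energy between the separate, relaxed molecules of the two sides, in electronic energy at M06-2X/6-311+G(d,p)//B3LYP-D3(BJ)/def2-SVP in the gas phase and a -51.6 kcal/mol reaction energy between the separate, relaxed molecules of the two sides, in electronic energy at ωB97M-V/def2-TZVP//B3LYP-D3(BJ)/def2-SVP in the gas phase.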